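`C[OH:9].[H]/N=[C:8](C)\[C:6](C)=N\[H]`

H9-C6 and O9-C8 have to be made and O9-H9 and C6-C8 have to be broken in `C[OH:9].[H]/N=[C:8](C)\[C:6](C)=N\[H]>>[H]/N=[C:8](/C)[O:9]C.[H]/N=[CH:6]\C`: how high is the barrier of this step, how far is it corrected, and what margin does a further step of its class need?

A class here gathers steps in which the same bonds change; in this step a carbon-hydrogen bond forms, a carbon-oxygen bond forms, a carbon-carbon bond breaks and a hydrogen-oxygen bond breaks; its fellow members are steps that start from two molecules, from a public data set, recomputed here. The sorting looks at the changing bonds and at which of them share an atom, at nothing beyond in the molecules; the members hold up to 10 non-hydrogen atoms.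

One molecule is methanol, in which O9 bears a methyl group and H9. The other is a chain of four carbons whose two middle carbons, C6 and C8, are joined by a single bond; each of these carbons bears a methyl group and a double bond to a nitrogen that carries one hydrogen. H9 passes from O9 to C6, and O9 takes the place of C6 on C8. At the saddle point the reacting atoms O9, H9, C6 and C8 form a ring of four atoms. In the products C8 bears a methoxy group beside its methyl group and its nitrogen, C6 bears the former H9 beside its methyl group and its nitrogen, and these two carbons stand in separate molecules.

One level throughout, B3LYP-D3(BJ)/def2-SVP, gas phase, geometries and harmonic frequencies included; in this class two molecules meet at the saddle point; each barrier is taken from the separated molecules. At absolute zero the vibrations still hold energy, the zero-point energy; its change up to the saddle point corrects the electronic barrier. This step has an electronic barrier of 69.5 kcal/mol; with zero-point energy it stands at 65.2 kcal/mol: a correction of -4.3 kcal/mol. Among 66 steps of this class the correction runs from -4.1 kcal/mol to -1.3 kcal/mol in four cases of five, with -3.2 kcal/mol as its median; the step told here lies under that range. An estimate for a further step of the class: its electronic barrier with 3.2 kcal/mol taken off, give or take 1.9 kcal/mol; at least four counted steps in five bear that out. Here: 69.5 kcal/mol less 3.2 kcal/mol leaves 66.3 kcal/mol, against 65.2 kcal/mol computed: 1.1 kcal/mol apart, inside the margin; the margin is the longer of that range's two sides from the median, so a step beyond the end nearer the median can still lie inside it. With the geometries unchanged, a better level, ωB97M-V/def2-TZVP, gives this step an electronic barrier of 79.1 kcal/mol.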